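How high is the barrier of the step `C[C:1](C)=[CH:4][C:9](=O)[C:3](N)=O>>C[C:1](C)([C:3](N)=O)[CH:4]=[C:9]=O`, how long are the two bonds at C3 at its transition state, and how far along the path does that transition state lie?

The forecaster pictured a thermal shift of the carbamoyl group across a three-carbon unit, with nothing to assist it. As drawn, C3 carries the amide nitrogen and a carbonyl oxygen and is bonded to C9. C9 is a carbonyl carbon joined to C4, and C4 is doubly bonded to C1, which bears two methyl groups. In the product C3 sits on C1, and C4 and C9 are the two carbons of a ketene. So C3-C1 forms, C3-C9 breaks, C9-C4 rises to a double bond and C1-C4 drops to a single bond.

The forecaster reasoned that C3 would have to stay partly bonded to both C9 and C1 while the pi system reorganized, and it judged this arrangement geometrically awkward. The forecaster expected the amide group on C3 to help only modestly. The forecaster reasoned that the two methyl groups on C1 would lengthen the forming bond and add to the barrier. The forecaster concluded that all of this would make the path a hard one. The forecaster judged the step to be uphill, and it reasoned that much of the rearrangement would therefore come before the transition state. A late transition state should follow, with C3-C1 substantially formed and C3-C9 stretched well beyond its original length. The two partial bonds were expected to be of comparable length, with C3-C9 slightly the longer.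

Turning to the calculation, the path has a single stage. Unless something else is named, an energy here is an electronic energy at ωB97M-V/def2-TZVP on geometries from B3LYP-D3(BJ)/def2-SVP in the gas phase, and a barrier is counted from the minimum at the reactant end of the path. Across the step as a whole the calculation arrives at a reaction energy in electronic energy between the minima at the two ends of the path at ωB97M-V/def2-TZVP//B3LYP-D3(BJ)/def2-SVP in the gas phase that comes to 1.4 kcal/mol. The climb to the saddle point appears as a barrier in electronic energy above the minimum at the reactant end of the path at ωB97M-V/def2-TZVP//B3LYP-D3(BJ)/def2-SVP in the gas phase that comes to 78.6 kcal/mol. The blind forecast of 43.0 kcal/mol for the barrier in electronic energy above the minimum at the reactant end of the path at ωB97M-V/def2-TZVP//B3LYP-D3(BJ)/def2-SVP in the gas phase came out 35.6 kcal/mol too low.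

The forming bond is the next thing to follow. The product has C3-C1 measuring 1.56 Å at the product end of the path, and the optimised transition state has C3-C1 measuring 2.26 Å at the transition state. The forecast of 2.05 Å for C3-C1 came out 0.21 Å too short.

The breaking bond comes next. The reactant has C3-C9 measuring 1.55 Å at the reactant end of the path, and the saddle point has C3-C9 measuring 2.00 Å at the transition state. The forecast of 2.15 Å for C3-C9 came out 0.15 Å too long, which counts as a hit. Side by side, C3-C1 at the transition state, 2.26 Å, is longer than C3-C9, 2.00 Å. The forecast that C3-C9 would be slightly the longer does not hold.

For the electron distribution along the path, the charges are IAO charges and the bond orders are of Wiberg's kind, in the IAO basis, at B3LYP-D3(BJ)/def2-SVP. The migrating carbon shows a charge of 0.38 e on C3 at the reactant end of the path, beside a charge of 0.29 e on C3 at the transition state. The carbonyl carbon that it leaves shows a charge of 0.31 e on C9 at the reactant end of the path, beside a charge of 0.33 e on C9 at the transition state. The methyl-bearing carbon that receives it shows a charge of 0.10 e on C1 at the reactant end of the path, beside a charge of 0.19 e on C1 at the transition state.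

The bonds at the migrating carbon show a bond order of 0.28 for C3-C1 and a bond order of 0.40 for C3-C9. The chain between the two termini shows a bond order of 1.50 for C9-C4 and a bond order of 1.19 for C1-C4. Measured against the two ends of the path, C3-C1 stands at 31% of its change in bond order, and C3-C9 stands at 56% of its change in bond order. The two forming and breaking bonds have made 43% of their change in bond order on average. The blind forecast that the transition state would be late does not hold: this is a central transition state.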